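Let's begin with what you can read off the drawing: `CC1(O)[CH2:7][CH:2]1[OH:3].[H]/[N:8]=[CH:1]\C>>CC(O)([CH2:7][CH:1](C)[NH2:8])[CH:2]=[O:3]`. What sits at the reacting atoms on the left? In `CC1(O)[CH2:7][CH:2]1[OH:3]` you have a ring of three carbons. C2 carries a hydroxyl group, O3-H3, and one hydrogen. C7 is the methylene corner of the ring. The third ring carbon has no label, and it carries a methyl group and a second hydroxyl group. And the partner? `[H]/[N:8]=[CH:1]\C` is an imine: C1 carries a methyl group and one hydrogen and is doubly bonded to N8, which carries one hydrogen of its own. The steps of its class are taken from two public data sets and computed anew: those in which the same pattern of bonds between the same elements forms, breaks and changes in order.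

Now, which bonds change in this step? Take the carbon skeleton. C7-C2 breaks, and the ring of three carbons opens. C1-C7 forms, and this joins the methylene carbon of the ring to the imine carbon. What happens at the oxygen? O3-H3 breaks, and C2-O3 rises to a double bond. And at the nitrogen? N8-H3 forms, and C1-N8 drops to a single bond. At the saddle point the reacting atoms form a ring of six atoms: C1, C7, C2, O3, H3 and N8 in turn. What stays untouched? The carbon without a label keeps its methyl group and its hydroxyl group. The product, `C[CH:1]([NH2:8])[CH2:7]C(C)(O)[CH:2]=[O:3]`, is an open chain: C2 is now an aldehyde carbon, N8 is an amino nitrogen with two hydrogens, and C1 bears its methyl group, one hydrogen, N8 and C7.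

Gas phase, electronic energies, barriers from the separated molecules; the geometries come from B3LYP-D3(BJ)/def2-SVP. -0.7 kcal/mol: by so much this step's barrier moves from M06-2X/def2-TZVP, 25.5 kcal/mol, to ωB97M-V/def2-TZVP, 24.8 kcal/mol. Eight of ten of the 130 steps of its class computed alike show a move between -0.6 kcal/mol and +1.4 kcal/mol, with a median of +0.6 kcal/mol: this step lies under the lower end of that span. A next step of this class computed alike: its barrier at M06-2X/def2-TZVP plus the class's median, give or take 1.2 kcal/mol, is what to expect at ωB97M-V/def2-TZVP: it held in eight of ten or more of these steps. For this step the sum did not come within the allowance: 26.1 kcal/mol, 1.3 kcal/mol from its barrier at ωB97M-V/def2-TZVP; without the median added the miss is 0.7 kcal/mol; this step is itself among the 130 steps counted.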